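`CC(C)/[CH:9]=[S+:8]/[O-:5].C1CC([CH:7]=[CH2:6])C1`

An isopropyl group sits on C9 and a cyclobutyl group on C7 in the step `CC(C)/[CH:9]=[S+:8]/[O-:5].C1CC([CH:7]=[CH2:6])C1>>CC(C)[C@H:9]1[S:8][O:5][CH2:6][C@@H:7]1C1CCC1`. C9 holds one hydrogen and is double-bonded to S8. S8 carries O5, and as drawn S8 bears a formal positive charge and O5 a formal negative charge. C7 holds one hydrogen and is double-bonded to C6, a methylene end with no substituent. The cyclobutyl group is attached through one ring carbon, and its ring has four carbons.

Which atoms of the two molecules meet? The product settles that. In `CC(C)[C@H:9]1[S:8][O:5][CH2:6][C@@H:7]1C1CCC1` C9 is bonded to C7, and O5 is bonded to C6. The chain C9, S8, O5 stays whole, and its two ends take up the two carbons of the alkene. Two bonds form: C9-C7 joins the two carbons that bear the groups, and O5-C6 closes at the methylene end.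

What ring results? C9, S8, O5, C6 and C7 make up a ring of five atoms in the product, with sulfur and oxygen as neighbours. As drawn, neither S8 nor O5 bears a formal charge there. The isopropyl and cyclobutyl groups stand on neighbouring ring carbons, and no bond of the cyclobutyl ring changes.

What becomes of the two double bonds? C9-S8 drops to a single bond, and C7-C6 drops to a single bond. C9 and C7 are then stereocentres, each drawn with a defined configuration in the product.

What shape does the passage take? At the saddle point the reacting atoms form a ring of five atoms, and the transition state is exo.

How high is the climb to that saddle point?

Energies are electronic, at B3LYP-D3(BJ)/def2-SVP; the barrier is counted from the complex of the two partners; each number in a solvent rests on single points at the gas-phase geometries and is set against the gas phase; 0.5 kcal/mol or less counts as about the same. For this step the calculation finds a barrier of 17.7 kcal/mol in the gas phase.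

Acetonitrile raises the barrier by 1.1 kcal/mol in the conductor-like model and raises it by 0.6 kcal/mol in SMD. Toluene raises the barrier by 0.6 kcal/mol in the conductor-like model and raises it by 0.1 kcal/mol in SMD: the second counts as about the same as in the gas phase. In the conductor-like model the barrier comes out about the same in acetonitrile and in toluene: 0.5 kcal/mol apart.

The charges are IAO charges. The labelled atoms are C9, S8 and O5 of the three-atom chain and C7 and C6 of the vinyl group: C9-C7 and O5-C6 form, and C9-S8 and C7-C6 drop to single bonds. Signs aside, the labelled atoms bear 0.53 e less charge at the transition state than at the reactant end of the path. In every 100 steps computed alike whose labelled atoms bear over 0.10 e less charge, signs aside, at the transition state, acetonitrile in the conductor-like model lowers the barrier in 31, raises it in 34 and leaves it about the same in 35: this step belongs to the 34 with the higher barrier; in SMD acetonitrile raises this step's barrier. A basis as small as def2-SVP describes oxidised sulfur poorly. On the same geometries the more reliable ωB97M-V/def2-TZVP gives this step a gas-phase barrier of 25.7 kcal/mol.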